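`c1cc([C:6]2=[CH:9][CH:7]=[CH:8][C@@H:5]2[SiH3:1])co1`

Which bonds have to be made and broken in this step? You are looking for Si1-C5 and Si1-C6, and you can find both in the reaction as drawn: `c1cc([C:6]2=[CH:9][CH:7]=[CH:8][C@@H:5]2[SiH3:1])co1>>c1cc([C@:6]2([SiH3:1])[CH:5]=[CH:8][CH:7]=[CH:9]2)co1`. As drawn, from left to right, this step is a [1,5]-sigmatropic shift of a silyl group around a cyclopentadiene ring.

What do you see in the reactant, `[SiH3:1][C@H:5]1[CH:8]=[CH:7][CH:9]=[C:6]1c1ccoc1`? Its ring of five carbons is a cyclopentadiene, and a furan ring stands on it as a substituent. Go round the carbon ring by label: C5, C6, C9, C7, C8, and back to C5. The double bonds of the reactant are C6-C9 and C7-C8. C5 is the one saturated ring carbon, and it carries the silyl group and one hydrogen. Its neighbour C6 carries the furan ring, attached through a furan carbon that has no bond to the furan oxygen. The other neighbour of C5 is C8, which carries one hydrogen, as do C7 and C9.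

Now, what has to happen? Si1-C5 breaks and Si1-C6 forms. The silyl group therefore passes to the adjacent ring carbon, the one with the furan ring on it. C5 and C6 are bonded to each other in both structures, and Si1 has its three hydrogens in both.

And the double bonds of the ring? They have to move as well. C5-C8 rises to a double bond, and C9-C7 rises to a double bond. C6-C9 drops to a single bond, and C7-C8 drops to a single bond.

Where does that leave you in the product, `[SiH3:1][C:6]1(c2ccoc2)[CH:5]=[CH:8][CH:7]=[CH:9]1`? You still have a cyclopentadiene, but its saturated ring carbon is now C6, which carries the silyl group and the furan ring on the one atom. C5 keeps its hydrogen and is now a doubly bonded ring carbon next to C6. C9, the other neighbour of C6, is a doubly bonded ring carbon too. Each ring hydrogen stays on its carbon, and the silyl group is the one group that changes its place.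

Counted from the minimum at the reactant end of the path, the energies are electronic, at B3LYP-D3(BJ)/def2-SVP in the gas phase; how far a bond has come is measured by the share made of its change in Wiberg bond order from end to end of the path. The step has a barrier of 17.2 kcal/mol and a reaction energy of +6.8 kcal/mol. The saddle point in numbers: Si1-C6 2.17 Å (bond order 0.41) and Si1-C5 2.19 Å (bond order 0.41). There the two forming and breaking bonds have come 53% of their way on the mean; in its class, 152 steps computed alike, the median is 51% and eight of ten lie between 49% and 54%: this step lies at the upper edge of that span, within a point of its end. Cut in two at their median reaction energy, +1.4 kcal/mol, these steps part so: the half with the lower reaction energies has its saddle points at a median of 50%, the other half at 52%: in this class the bonds have come less far at the saddle points of the steps with the lower reaction energies; this step is of the half with the higher reaction energies. Three classes, computed alike and ordered by their median reaction energies, each with that median and, behind it, the median of how far the bonds have come at its saddle points: 274 steps of the kind a retro-Diels-Alder loss of dinitrogen from a 3,6-dihydropyridazine to a diene: -31.5 kcal/mol, 38%; 251 steps of the kind a [2+2] cycloaddition of two ketenes to a 4-alkylidene beta-lactone (the diketene type): -30.8 kcal/mol, 33%; this step's own class, 152 steps: +1.4 kcal/mol, 51%. A next step of this step's class has 3 points to allow for around the class's median: eight of ten or more of its steps keep within that; less far the lower that next step's reaction energy.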